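Bonds to sort out, by label, in `C[C:6]1=[C:7](Cl)[CH2:2][N:9]=[N:8][CH2:3]1>>C[C:6]([C:7](Cl)=[CH2:2])=[CH2:3].[N:9]#[N:8]`: C2-N9 and C3-N8 are the two that have to break, and nothing joins two atoms that were unbonded on the left, the remaining changes being changes of order in bonds already there. The step drawn here, read from left to right, is a retro-Diels-Alder loss of dinitrogen from a 3,6-dihydropyridazine to a diene.

Start with the reactant, `C[C:6]1=[C:7](Cl)[CH2:2][N:9]=[N:8][CH2:3]1`. It is a single six-membered ring, and going round it by label gives C6, C7, C2, N9, N8, C3, then back to C6. The ring holds two double bonds as drawn, one between C6 and C7, the other between N8 and N9. C2 and C3 are both methylene carbons, each sitting between a ring nitrogen and one carbon of the carbon-carbon double bond: C2 between N9 and C7, C3 between N8 and C6.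

Now the groups this particular step bears. C6 carries a methyl group and C7 carries a chlorine atom, and those are the only two substituents on the ring. The methyl group is therefore next to C3, and the chlorine is next to C2. Neither nitrogen carries anything: N8 and N9 are bonded to each other and to their methylene carbons. The two sides of the ring differ, then: C2 has the chlorine-bearing carbon beside it, C3 the methyl-bearing one.

Now the right-hand side. Cutting C2-N9 and C3-N8 takes the two nitrogens out of the ring as a separate molecule, dinitrogen, `[N:9]#[N:8]`, and N8-N9 goes from the double bond drawn in the ring to a triple bond. What stays behind is an open chain of four carbons, C2, C7, C6, C3, which is the diene `[CH2:3]=[C:6](C)[C:7](=[CH2:2])Cl`. C2-C7 rises to a double bond. C6-C3 rises to a double bond. C7-C6 drops to a single bond. The methyl group stays on C6 and the chlorine stays on C7, which are now the two inner carbons of the chain, with C2 and C3 as its two methylene ends. Count for the step: two bonds break, one molecule goes in, two molecules come out.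

At B3LYP-D3(BJ)/def2-SVP in the gas phase: electronic energies, counted from the minimum at the reactant end of the path; a bond's progress is the share made of its change in Wiberg bond order between the path's two ends. 11.5 kcal/mol is the barrier, -30.4 kcal/mol the reaction energy. The saddle point in numbers: C2-N9 1.83 Å (bond order 0.58) and C3-N8 1.84 Å (bond order 0.58). At the saddle point the two breaking bonds have come 40% of their way on the mean; its class, 274 steps computed alike, has a median of 38%, with eight of ten from 35% to 41%: this step lies at the upper edge of that span, within a point of its end. These steps split at their median reaction energy, -31.5 kcal/mol: the more downhill half has its saddle points at a median of 38%, the other half at 39%: within a point of each other: in this class the two halves do not part; this step is of the less downhill half. Beside two other classes computed alike, from the most downhill on, each with its median reaction energy and the median of how far the bonds have come at its saddle points: this step's class, 274 steps: -31.5 kcal/mol, 38%; a transfer of two hydrogens from an amine borane to an imine, 36 steps: -19.1 kcal/mol, 38%; a loss of dihydrogen from a five-membered ring (a 1,4-elimination across the ring), 128 steps: +10.1 kcal/mol, 47%. On a next step of this step's class allow for 3 points to either side of the class's median: eight of ten or more of its steps lie within that. With the geometries unchanged, a better level, ωB97M-V/def2-TZVP, gives this step a reaction energy of -35.6 kcal/mol. At ωB97M-V/def2-TZVP the median reaction energy for this step's class would be about -36 kcal/mol in place of -31.5 kcal/mol.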